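Let us put the two molecules on the board, `COC(=O)O[C:3](=[CH2:7])[CH2:1][O:6][C:4](OC)=[CH2:5]` and `CO[C:4](=[CH2:5])[O:6][CH2:1][C:3](C(=O)N(C)C)=[CH2:7]`. In each, O6 joins C1 to C4, C4 carries a methoxy group and the methylene end C5, and C3 carries the methylene end C7. The one change is the group on C3: methoxycarbonyloxy in the first molecule, dimethylcarbamoyl in the second. We can read the bond changes off the drawing: C5-C7 forms, O6-C1 breaks, C4-O6 rises to a double bond, C1-C3 rises to a double bond, C5-C4 drops to a single bond and C3-C7 drops to a single bond. The reacting atoms form a ring of six atoms. C3 itself forms and breaks no bond; it stands next to C1, which loses O6, and next to C7, which takes up C5.

What would a forecaster make of this before any number? The forecaster pictured a polarized transition state with a share of positive charge on the allyl fragment. It reasoned that a group feeding electron density into that fragment from C3 should lower the barrier, a premise that is probably mistaken, since an allyl cation carries its charge on the end carbons and C3 is the middle one. On that premise, the forecaster thought that the oxygen lone pair of the methoxycarbonyloxy group would do this. The forecaster argued that the dimethylcarbamoyl group would be a poor partner for that fragment, and that conjugation with C3-C7 would stabilize its reactant. The forecaster concluded that the methoxycarbonyloxy member should have the lower barrier by a moderate margin.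

Energies are given in electronic energy at ωB97M-V/def2-TZVP//B3LYP-D3(BJ)/def2-SVP in the gas phase, unless something else is named, and a barrier is counted from the reactant at its lowest located minimum. On the order of the two members, the blind forecast that the methoxycarbonyloxy member would have the lower barrier does not hold: the barrier in electronic energy above the reactant at its lowest located minimum at ωB97M-V/def2-TZVP//B3LYP-D3(BJ)/def2-SVP in the gas phase for the dimethylcarbamoyl member, 21.8 kcal/mol, is lower than that for the methoxycarbonyloxy member, 25.4 kcal/mol. The blind forecast of 3.0 kcal/mol for the gap by which the methoxycarbonyloxy member would lie below the other, both barriers taken in electronic energy above the reactant at its lowest located minimum at ωB97M-V/def2-TZVP//B3LYP-D3(BJ)/def2-SVP in the gas phase, came out 6.6 kcal/mol too large. Read from one member to the other, the barrier in electronic energy above the reactant at its lowest located minimum at ωB97M-V/def2-TZVP//B3LYP-D3(BJ)/def2-SVP in the gas phase of the methoxycarbonyloxy member lies 3.6 kcal/mol above that of the dimethylcarbamoyl member.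

We turn now to the two transition states. Charges are IAO charges and bond orders are Wiberg bond orders in the IAO basis, at B3LYP-D3(BJ)/def2-SVP. The group stands on C3, and the bonds to ask about are the two that end at its neighbours, O6-C1 and C5-C7. The transition state is early in both members. At the transition state of the methoxycarbonyloxy member, O6-C1 is further along than C5-C7; at the transition state of the dimethylcarbamoyl member, O6-C1 and C5-C7 are about equally far along. How evenly do the bonds change? The synchronicity at the transition state of the methoxycarbonyloxy member, 0.76, is smaller than that at the transition state of the dimethylcarbamoyl member, 0.94. The two members are about the same in the mean share of their change in bond order that the two forming and breaking bonds have made, the charge on C5 and the charge on O6, all at the transition state.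

Then the products: the reaction energy in electronic energy between the separate, relaxed molecules of the two sides at ωB97M-V/def2-TZVP//B3LYP-D3(BJ)/def2-SVP in the gas phase for the dimethylcarbamoyl member, -39.1 kcal/mol, and that for the methoxycarbonyloxy member, -38.3 kcal/mol, are about the same. The barriers on the geometry calculation's own energies come next: the barrier in electronic energy above the reactant at its lowest located minimum at B3LYP-D3(BJ)/def2-SVP in the gas phase for the dimethylcarbamoyl member, 18.0 kcal/mol, is lower than that for the methoxycarbonyloxy member, 21.4 kcal/mol.

Back at the transition states, we look at the two neighbours of C3. The charge on C1 at the transition state of the methoxycarbonyloxy member, -0.13 e, is more negative than that at the transition state of the dimethylcarbamoyl member, -0.09 e, and the charge on C7 at the transition state of the methoxycarbonyloxy member, -0.25 e, is more negative than that at the transition state of the dimethylcarbamoyl member, -0.20 e. Does the charge on C7 at the transition state go along with the barrier here?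

In this pair the lower barrier in electronic energy above the reactant at its lowest located minimum at ωB97M-V/def2-TZVP//B3LYP-D3(BJ)/def2-SVP in the gas phase goes with the less negative charge on C7 at the transition state.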